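As drawn, `C1C[C:8]([CH:2]=[CH2:5])=[CH:6]C1.CC(=O)[C:1]#[CH:3]>>CC(=O)[C:1]1=[CH:3][CH2:5][CH:2]=[C:8]2CCC[C@H:6]21` brings together two molecules whose reacting atoms carry quite different groups. In the first molecule, C5 is the methylene end of a vinyl group, and C2 links that group to C8, a carbon of the five-membered ring. C8 is joined by a double bond to C6, a ring carbon that carries one hydrogen. In the second molecule, C1 bears the acetyl group and C3, at the other end of the triple bond, bears only a hydrogen. Two bonds form, C5-C3 and C6-C1, so the carbon with the acetyl group joins the ring carbon, and the terminal alkyne carbon joins the methylene end. C2-C8 rises to a double bond. C5-C2 drops to a single bond, and so does C8-C6. C3-C1 is drawn as a double bond in the product, whose new six-membered ring shares C8 and C6 with the five-membered ring. At the saddle point, the reacting atoms form a ring of six atoms.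

As drawn, from left to right, this step is a Diels-Alder reaction with an alkyne as the dienophile. Turning an acyl group about its bond to the alkyne carbon can give more than one saddle point, and only one of them is given here, so its barrier is not shown to be the lowest; in a check of twelve reactions of ester and ketone alkynes (b3lyp-d3bj with def2-svp, three starts each, one group turned) two or three were found, the next about as high as the lowest on ten.

The saddle point and the minima on both sides were optimised at B3LYP-D3(BJ)/def2-SVP, and each other level here is a single point on those geometries. How high is the barrier at the level of the geometry, and how far does that number differ from level to level? The setting, unless another is named: electronic energy, B3LYP-D3(BJ)/def2-SVP, the gas phase, with a barrier measured from the separated molecules.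

The shifts come first, each counted from the geometry's own level. At B3LYP-D3(BJ)/def2-SVP, in electronic energy, the D3(BJ) dispersion term lowers the barrier, counted from the separated molecules, by 9.6 kcal/mol. Next, going from B3LYP-D3(BJ)/def2-SVP to B3LYP/6-31G(d)//B3LYP-D3(BJ)/def2-SVP, in electronic energy in the gas phase, raises the barrier, counted from the separated molecules, by 8.3 kcal/mol. In the same way, going from B3LYP-D3(BJ)/def2-SVP to PBE0-D3(BJ)/def2-SVP//B3LYP-D3(BJ)/def2-SVP, in electronic energy in the gas phase, lowers the barrier, counted from the separated molecules, by 1.4 kcal/mol. Two levels remain in the sequence. For the first of them, going from B3LYP-D3(BJ)/def2-SVP to ωB97X-D/def2-TZVP//B3LYP-D3(BJ)/def2-SVP, in electronic energy in the gas phase, raises the barrier, counted from the separated molecules, by 7.4 kcal/mol. For the second, going from B3LYP-D3(BJ)/def2-SVP to ωB97M-V/def2-TZVP//B3LYP-D3(BJ)/def2-SVP, in electronic energy in the gas phase, raises the barrier, counted from the separated molecules, by 7.5 kcal/mol.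

What do the barriers themselves come to, level by level? The starting value is an 8.9 kcal/mol barrier at B3LYP-D3(BJ)/def2-SVP in the gas phase, in electronic energy, above the separated molecules. Leaving out the dispersion term gives an 18.5 kcal/mol barrier at B3LYP/def2-SVP//B3LYP-D3(BJ)/def2-SVP in the gas phase, in electronic energy, above the separated molecules. Next stands a 17.2 kcal/mol barrier at B3LYP/6-31G(d)//B3LYP-D3(BJ)/def2-SVP in the gas phase, in electronic energy, above the separated molecules. The calculation then yields a 7.5 kcal/mol barrier at PBE0-D3(BJ)/def2-SVP//B3LYP-D3(BJ)/def2-SVP in the gas phase, in electronic energy, above the separated molecules. The sequence continues with a 16.3 kcal/mol barrier at ωB97X-D/def2-TZVP//B3LYP-D3(BJ)/def2-SVP in the gas phase, in electronic energy, above the separated molecules. It ends with a 16.4 kcal/mol barrier at ωB97M-V/def2-TZVP//B3LYP-D3(BJ)/def2-SVP in the gas phase, in electronic energy, above the separated molecules.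

What separates the two sides of the step, taken in the same sequence? The starting value here is a reaction energy of -68.2 kcal/mol at B3LYP-D3(BJ)/def2-SVP in the gas phase, in electronic energy, between the separate, relaxed molecules of the two sides. Leaving out the dispersion term gives a reaction energy of -59.8 kcal/mol at B3LYP/def2-SVP//B3LYP-D3(BJ)/def2-SVP in the gas phase, in electronic energy, between the separate, relaxed molecules of the two sides. Next stands a reaction energy of -59.8 kcal/mol at B3LYP/6-31G(d)//B3LYP-D3(BJ)/def2-SVP in the gas phase, in electronic energy, between the separate, relaxed molecules of the two sides. The calculation then yields a reaction energy of -78.1 kcal/mol at PBE0-D3(BJ)/def2-SVP//B3LYP-D3(BJ)/def2-SVP in the gas phase, in electronic energy, between the separate, relaxed molecules of the two sides. The sequence continues with a reaction energy of -65.8 kcal/mol at ωB97X-D/def2-TZVP//B3LYP-D3(BJ)/def2-SVP in the gas phase, in electronic energy, between the separate, relaxed molecules of the two sides. It ends with a reaction energy of -65.5 kcal/mol at ωB97M-V/def2-TZVP//B3LYP-D3(BJ)/def2-SVP in the gas phase, in electronic energy, between the separate, relaxed molecules of the two sides.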